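Two cyano groups on one ring carbon and a pentafluorophenyl group on the ring nitrogen stand out in the step as drawn: `N#C[C:7]1(C#N)[CH2:4][N:6]1c1c(F)c(F)c(F)c(F)c1F>>N#C[C-:7](C#N)[N+:6](c1c(F)c(F)c(F)c(F)c1F)=[CH2:4]`. The step drawn here, read from left to right, is a ring opening of an aziridine to an azomethine ylide.

The reactant is built on a three-membered ring of N6, C4 and C7, and it is drawn with no formal charge. C7 carries both cyano groups and no hydrogen, and its two remaining bonds go to its ring neighbours C4 and N6. C4 is the methylene member of the ring: it bears two hydrogens, and its two remaining bonds go to C7 and N6. N6 has three bonds to carbon: two within the ring, and one to the pentafluorophenyl group. That group is a six-membered carbon ring with a fluorine on each of the five positions not bonded to N6, and both ring carbons next to the point of attachment therefore bear fluorine.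

Between the two structures, the ring bond C7-C4 breaks, and the three-membered ring is gone. N6-C4 rises to a double bond. In the product, C4 is a methylene end with its two hydrogens, double-bonded to N6. N6 bears a positive formal charge and C7, attached to it, bears a negative formal charge, with both cyano groups still in place on C7. The drawn charges cancel across the molecule. No atom enters or leaves, no hydrogen changes its place, and the two structures are isomers.

The geometries come from B3LYP-D3(BJ)/def2-SVP; the barriers, electronic energies in the gas phase, count from the reactant at its lowest located minimum. The barrier of this step: 29.2 kcal/mol at B3LYP-D3(BJ)/def2-SVP; 38.5 kcal/mol at ωB97M-V/def2-TZVP; the move, +9.3 kcal/mol. Of its class 57 steps are computed alike: for them that move has a median of +8.1 kcal/mol, and eight of ten lie between +7.3 kcal/mol and +8.3 kcal/mol: this step lies over the upper end of that span. In eight of ten or more of these steps the class's median, added to the barrier at B3LYP-D3(BJ)/def2-SVP, gave the barrier at ωB97M-V/def2-TZVP to within 0.8 kcal/mol: on a next step of the class computed alike allow for that much. Tried on this step: 37.3 kcal/mol expected, 38.5 kcal/mol found at ωB97M-V/def2-TZVP: off by 1.2 kcal/mol, outside the allowance.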